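`C[c:4]1[cH:1][cH:9]c(=O)o[cH:3]1.CC(C)(C)[C:6]#[CH:8]>>CC(C)(C)[C:6]1=[CH:8][C@@H:9]2C(=O)O[C@H:3]1[C:4](C)=[CH:1]2`

`C[c:4]1[cH:1][cH:9]c(=O)o[cH:3]1.COB(OC)[C:6]#[CH:8]>>COB(OC)[C:6]1=[CH:8][C@H:9]2C(=O)O[C@@H:3]1[C:4](C)=[CH:1]2`

Taken from left to right as drawn, the one reaction is a Diels-Alder reaction of a 2-pyrone with an alkyne and so is the other.

The two reactions differ at one position: C6 bears a tert-butyl group in the tert-butyl member and a dimethoxyboryl group in the dimethoxyboryl member. The left-hand side of each holds two molecules. One is the same pyrone in both members, a ring of C1, C3, C4, C9, the carbonyl carbon and the ring oxygen, with a methyl group on C4. The other is a terminal alkyne, with its triple bond between C6 and C8 and a hydrogen on C8. The right-hand side of each is a single molecule, a bicyclic lactone. Two bonds form in both members: C9-C8 and C3-C6. They close a carbocycle of C3, C4, C1, C9, C8 and C6, and the carbonyl carbon and the ring oxygen now form a bridge between C9 and C3. No bond of the left-hand side is gone. C4-C3 and C9-C1 drop to a single bond, C1-C4 rises to a double bond, and C8-C6, a triple bond on the left-hand side, is a double bond on the right-hand side. The changed group stands directly on one of these atoms. On the left-hand side it is attached to the alkyne carbon C6; on the right-hand side the same C6 is a ring carbon, joined to C3 through a new bond and doubly bonded to C8. The atom attached to C6 is the quaternary carbon of the tert-butyl group in the tert-butyl member and boron in the dimethoxyboryl member.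

Reactants and products keep the structures optimised at B3LYP-D3(BJ)/def2-SVP, where their harmonic frequencies are computed as well; the level B3LYP-D3(BJ)/def2-SVP and the gas phase are common to the four reaction energies; two reaction energies within 1.0 kcal/mol of each other are too close to call; otherwise the more negative one is named as the lower; right-hand side less left-hand side, taken between the separate, relaxed molecules of the two sides: that is either member's reaction energy; in the free energies the temperature is 298.15 K and each molecule is an ideal gas at 1 atm; a product that is one molecule has less free motion than the two reactants had, and only the free energy counts that loss of entropy. In electronic energy, -39.0 kcal/mol is computed as the reaction energy of the tert-butyl member, -35.4 kcal/mol as that of the dimethoxyboryl member; the tert-butyl member's reaction energy is the lower of the two, by 3.6 kcal/mol. The tert-butyl member has a reaction energy of -21.2 kcal/mol in free energy, the dimethoxyboryl member one of -16.6 kcal/mol; the difference comes to 4.6 kcal/mol, and the lower value belongs to the tert-butyl member. The difference, the dimethoxyboryl member's reaction energy less the tert-butyl member's, is itself a reaction energy: that of a formal exchange, the dimethoxyboryl member's reaction run forwards and the tert-butyl member's run backwards. The tert-butyl member's reaction energy shifts by +17.8 kcal/mol between electronic energy and free energy; the dimethoxyboryl member's shifts by +18.8 kcal/mol; the difference between the two changes by 1.0 kcal/mol, from +3.6 kcal/mol to +4.6 kcal/mol. From 315 reactions of this class 533 pairs were formed and counted: 0.6 kcal/mol is the median size of a difference's change, 17.9 kcal/mol that of a reaction energy's shift; in eight pairs out of ten the change is 1.9 kcal/mol or less; of 414 pairs with a lower member in electronic energy, that member is still the lower in free energy in 359, the other one in 2, and the call is too close in 53; this pair is part of that count. Given a further pair from this class, no correction is applied: the difference in electronic energy is taken over in free energy, and eight times out of ten that misses by 1.9 kcal/mol or less; the ranking is kept in 359 of 414 ranked pairs; one reaction energy alone shifts by 17.9 kcal/mol in the median, at least double the 0.6 kcal/mol of a difference; the 1.9 kcal/mol reflects how the differences scatter, not how accurate the harmonic treatment is. This pair: a change of 1.0 kcal/mol in the difference, within the 1.9 kcal/mol that covers eight pairs in ten; the ranking is the same both times: the tert-butyl member lies lower in electronic energy and in free energy.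

How often such an estimate holds was counted on some computed cases of the class; for further cases it may hold less often.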